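The reaction as drawn, `C[c:9]1[n:8][n:5][cH:6][n:4][n:10]1.C[C:7]#[C:3]CO>>C[C@:9]12[N:8]=[N:5][C@H:6]([N:4]=[N:10]1)[C:7](C)=[C:3]2CO`, calls for C9-C3 and C6-C7 to be made and for no bond to be broken outright. The step drawn here, read from left to right, is a Diels-Alder reaction of an azine with an alkyne. On the left stand two molecules. One is a six-membered azine ring, running round as C9, N8, N5, C6, N4 and N10, with four nitrogen atoms and two carbon atoms; C9 carries a methyl group and C6 a hydrogen. The other is an open-chain alkyne whose triple bond joins C7 and C3, with a methyl group on C7 and a hydroxymethyl group on C3. On the right stands one molecule, a bicyclic adduct with C9 and C6 as its bridgeheads, linked by three bridges of two atoms each: N8 and N5, N10 and N4, C3 and C7. The new bond C9-C3 joins the methyl-bearing ring carbon to the hydroxymethyl-bearing alkyne carbon, and the new bond C6-C7 joins the ring carbon bearing hydrogen to the methyl-bearing alkyne carbon. C3-C7 drops from a triple to a double bond. C9-N8, C9-N10, N4-C6 and N5-C6 each drop to a single bond, while N8-N5 and N10-N4 each rise to a double bond. C9 and C6 are drawn as stereocentres in the product. The class is one in which two molecules become one; energies, geometries and harmonic frequencies alike come from B3LYP-D3(BJ)/def2-SVP, gas phase; a reaction energy here is the product side's energy less the reactant side's, taken between the separate, relaxed molecules of the two sides. This step has an electronic reaction energy of -40.0 kcal/mol; with zero-point energy it stands at -36.1 kcal/mol: a correction of +3.9 kcal/mol. Zero-point energy is what vibrations hold even at absolute zero, and the correction is its change from the reactant side to the product side; where two molecules join, part of their translation and rotation turns into new vibrations, which add to the product side's zero-point energy. Across all classes, over 30,156 computed steps in which two molecules become one (none larger than 28 non-hydrogen atoms), the middle one of the corrections is +4.5 kcal/mol; four in five stay between +3.4 kcal/mol and +5.6 kcal/mol; where no class is known, the rule by the count of molecules serves: add 4.5 kcal/mol to the electronic reaction energy and keep a margin of 1.1 kcal/mol. That margin comes from the classes counted, most of them cycloadditions, and holds less often outside them. Taken by itself, this class has 182 counted steps with a median correction of +3.5 kcal/mol, and +3.0 kcal/mol to +3.9 kcal/mol holds four in five; this step lies at the upper end of that range. The class's rule gives a further step's reaction energy with zero-point energy as its electronic reaction energy plus 3.5 kcal/mol, and its margin is 0.5 kcal/mol, that range's farthest reach from its median, which covers at least four in five of the counted steps; a margin here is on the correction alone, not on the reaction energy's own accuracy. On this step the rule by the count of molecules gives -35.5 kcal/mol against -36.1 kcal/mol computed: 0.6 kcal/mol apart, inside the count's margin of 1.1 kcal/mol. The class's rule yields -40.0 kcal/mol plus 3.5 kcal/mol, that is -36.5 kcal/mol, and leaves 0.4 kcal/mol to the computed -36.1 kcal/mol: inside the class's margin of 0.5 kcal/mol; of the two the class's rule lands nearer.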